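`COC[C@H](C)[c:9]1[n:4][s:2][c:6](=O)[o:7]1>>COC[C@H](C)[C:9]#[N+:4][S-:2].O=[C:6]=[O:7]`

`COC(OC)[C@H](C)[c:9]1[n:4][s:2][c:6](=O)[o:7]1>>COC(OC)[C@H](C)[C:9]#[N+:4][S-:2].O=[C:6]=[O:7]`

Each of the two reactions drawn here, read from left to right, is a loss of carbon dioxide from a 1,3,4-oxathiazol-2-one to a nitrile sulfide.

Single change between the two: the methoxymethyl member has one methoxy group on the end carbon of the side chain, and the dimethoxymethyl member has two methoxy groups on that same carbon. The rest of the drawing is shared, so what comes next goes for both. The reactant is a five-membered ring of C9, N4, S2, C6 and O7, with a carbonyl oxygen on C6. C9 carries the side chain through a stereocentre that also bears a methyl group and a hydrogen. The changed group hangs on that stereocentre. It sits further off: its carbon is bonded to the stereocentre, the atom next to C9, and none of its own bonds change. Two ring bonds break: C9-O7 and S2-C6. The drawing has no bond forming between atoms that start unbonded. C6-O7 rises to a double bond. C9-N4 is drawn as a triple bond in the product. N4 and S2 stay bonded. One product is the nitrile sulfide, which keeps the side chain and has a formal plus charge on N4 and a formal minus charge on S2. The other is carbon dioxide, made of C6, O7 and the carbonyl oxygen.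

The barriers are given in electronic energy, in the gas phase; for either member a barrier is the height above the reactant at its lowest located minimum; which barrier is the lower is said only for gaps over 1.0 kcal/mol; one set of geometries, from B3LYP-D3(BJ)/def2-SVP, serves both levels. For the methoxymethyl member the barrier at B3LYP/def2-SVP is 31.4 kcal/mol, for the dimethoxymethyl member it is 31.3 kcal/mol; at 0.1 kcal/mol apart the two are too close to call. At B3LYP-D3(BJ)/def2-SVP one finds a barrier of 32.2 kcal/mol for the methoxymethyl member and of 31.0 kcal/mol for the dimethoxymethyl member: the dimethoxymethyl member has the lower barrier, by 1.2 kcal/mol. Going from B3LYP/def2-SVP to B3LYP-D3(BJ)/def2-SVP, the barrier of the methoxymethyl member moves by +0.8 kcal/mol, that of the dimethoxymethyl member by -0.3 kcal/mol; taken as the dimethoxymethyl member's barrier less the methoxymethyl member's, the gap is -0.1 kcal/mol at B3LYP/def2-SVP and -1.2 kcal/mol at B3LYP-D3(BJ)/def2-SVP, a move of 1.1 kcal/mol. Over 189 counted pairs, made of 157 reactions of this class, 0.2 kcal/mol is the median size of a barrier's move and 0.1 kcal/mol that of a gap's; eight of ten gaps move by 0.3 kcal/mol or less; 73 of the pairs have a gap that is called at B3LYP/def2-SVP: at B3LYP-D3(BJ)/def2-SVP the order is kept in 62 of these, turned round in none and too close to call in 11; the count takes in this pair too. For a further pair of this class, the estimate of the gap at B3LYP-D3(BJ)/def2-SVP is the gap at B3LYP/def2-SVP, to within 0.3 kcal/mol in eight cases of ten; against a gap's 0.1 kcal/mol, a barrier's own median move is 0.2 kcal/mol: twice as much or more; the 0.3 kcal/mol comes from the spread of the gaps' moves and says nothing of the error of either level. Here the gap moves by 1.1 kcal/mol, which is beyond the allowance of 0.3 kcal/mol; at B3LYP/def2-SVP the two are too close to call; at B3LYP-D3(BJ)/def2-SVP the dimethoxymethyl member has the lower barrier.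

How often such an estimate holds was counted on some computed cases of the class; for further cases it may hold less often.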